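The bonds to make and break, by label, read off `CC(C)/[CH:2]=[S+:7]/[O-:6].COC[C:4](C)=[CH2:8]>>COC[C@:4]1(C)[C@@H:2](C(C)C)[S:7][O:6][CH2:8]1`: C2-C4 and O6-C8 form, while C2-S7 drops to a single bond and C4-C8 drops to a single bond. The step drawn here, read from left to right, is a 1,3-dipolar cycloaddition of a sulfine (a thiocarbonyl oxide) to an alkene. This sulfine has two forms, and this step starts from the one with the larger group on carbon across from the oxygen; its barrier and reaction energy count from that form alone. In the sulfine, C2 carries an isopropyl group and one hydrogen and is double-bonded to S7. S7 holds the formal positive charge, and O6, bonded to S7 alone, holds the formal negative charge. The partner is an alkene with its double bond between C4 and C8. C8 is a methylene end with two hydrogens. C4 carries a methyl group and a methoxymethyl group. The product is a neutral ring of five atoms, running C2, S7, O6, C8, C4 and back to C2, with no formal charge on S7 or O6. C2 and C4 are both stereocentres in the product as drawn. The transition state is endo, with the methyl group on C4 as the reference group, and the reacting atoms form a ring of five atoms there. One level serves throughout, B3LYP-D3(BJ)/def2-SVP, and the energies are electronic; no structure was relaxed in a solvent model: each such model acts on the gas-phase geometries as they are; a barrier is counted from the separated molecules. The barrier of this step is 9.8 kcal/mol in the gas phase, 13.5 kcal/mol in a conductor-like polarizable continuum model of acetonitrile: the change of medium shifts the barrier by +3.7 kcal/mol. Taking the 492 counted steps of the class together, the shifts centre on a median of +2.5 kcal/mol, with eight of ten inside +1.2 kcal/mol to +3.6 kcal/mol; this step, itself counted, lies above that span. If a further step of this class is in question, the barrier in the conductor-like model of acetonitrile is estimated as the one in the gas phase plus 2.5 kcal/mol, the margin being 1.3 kcal/mol, the farthest that the span runs from its median; no error of a continuum model is in that margin, only the spread of the shift; with 1.3 kcal/mol of margin on 2.5 kcal/mol, eight cases of ten share the sign of the shift, while its size runs from +1.2 kcal/mol to +3.6 kcal/mol. For the step at hand, 9.8 kcal/mol plus 2.5 kcal/mol gives 12.3 kcal/mol; in the conductor-like model of acetonitrile the calculation finds 13.5 kcal/mol; the two lie 1.2 kcal/mol apart, inside the margin; with nothing added the gap would be 3.7 kcal/mol; the margin goes by the span's longer side, so a step past the end that lies nearer the median may still be inside it. Oxidised sulfur needs a larger basis than def2-SVP. On the same geometries the more reliable ωB97M-V/def2-TZVP gives this step a gas-phase barrier of 22.2 kcal/mol.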